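Groups on and next to the reacting atoms come first, read straight off `Fc1ccccc1[C:3]#[N+:4][S-:5].c1cc([C:9]#[CH:6])co1>>Fc1ccccc1-[c:3]1[n:4][s:5][c:9](-c2ccoc2)[cH:6]1`. C3 carries an aryl ring, and that ring has a fluorine on the ring carbon directly beside the carbon attached to C3. C3 has one other neighbour, N4, which bears the positive formal charge and sits between C3 and S5. S5 bears the negative formal charge and ends the chain, with nothing else attached to it. In the other reactant, `c1cc([C:9]#[CH:6])co1`, C9 carries a furan ring. The attachment is through a ring carbon that has no bond to the furan oxygen; one further ring carbon stands between the two. C6 is the terminal alkyne carbon, and its substituent is a single hydrogen.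

As drawn, from left to right, this step is a 1,3-dipolar cycloaddition of a nitrile sulfide to an alkyne.

Now the account of the bonds. Two bonds form, C3-C6 and S5-C9. Read the pairing with care: the aryl-bearing carbon of the nitrile sulfide bonds to the hydrogen-bearing end of the alkyne, and the sulfur bonds to the furan-bearing end. The product, `Fc1ccccc1-[c:3]1[cH:6][c:9](-c2ccoc2)[s:5][n:4]1`, contains a new five-membered ring made of three carbons, one nitrogen and one sulfur. Going round it gives C3, N4, S5, C9, C6 and back to C3. The aryl ring stays on C3, which now has N4 and C6 as its ring neighbours. The furan ring stays on C9, which has S5 and C6 as its ring neighbours. C6 keeps its hydrogen and stands between the two substituted carbons. Every atom keeps the neighbours it started with, and N4 and S5 stay bonded to each other. C3-N4 and C6-C9 are each drawn as a triple bond in the reactants and as a ring bond in the product, each with reduced order. Four bonds are therefore in play: two new ones and two that persist between the same atoms. How far along the path from the two reactants to `Fc1ccccc1-[c:3]1[cH:6][c:9](-c2ccoc2)[s:5][n:4]1` do C3-C6 and S5-C9 stand at the saddle point?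

How far a bond has come means the share that it has made of its change in Wiberg bond order between the path's two ends; energies are electronic, at B3LYP-D3(BJ)/def2-SVP, in the gas phase, counted from the complex of the two partners. 14.6 kcal/mol up to the saddle point, -70.8 kcal/mol from end to end of the path. The saddle point has C3-C6 at 2.25 Å (bond order 0.25) and S5-C9 at 2.85 Å (bond order 0.19). At the saddle point the two forming bonds have come 18% of their way on the mean; its class, 205 steps computed alike, has a median of 18%, with eight of ten from 16% to 20%: this step lies inside that span. Of these steps the half with a reaction energy of -75.4 kcal/mol or under has its saddle points at a median of 17%, the other half at 19%: in this class the bonds have come less far at the saddle points of the more downhill steps; this step is of the less downhill half. Three classes, computed alike and ordered by their median reaction energies, each with that median and, behind it, the median of how far the bonds have come at its saddle points: this step's own class, 205 steps: -75.4 kcal/mol, 18%; 2,117 steps of the kind a Claisen-type [3,3]-sigmatropic rearrangement of an allyl vinyl or allyl aryl ether, sulfide or amine: -16.3 kcal/mol, 44%; 408 steps of the kind a cheletropic loss of sulfur dioxide from a 3-sulfolene to a diene: +1.1 kcal/mol, 54%. A next step of this step's class has 2 points to allow for around the class's median: eight of ten or more of its steps keep within that; less far the more downhill that next step is. This step's reaction energy is better taken from ωB97M-V/def2-TZVP, which on the same geometries gives -79.4 kcal/mol. At ωB97M-V/def2-TZVP the median reaction energy for this step's class would be about -83 kcal/mol in place of -75.4 kcal/mol. At ωB97M-V/def2-TZVP the median reaction energy for the cheletropic loss of sulfur dioxide from a 3-sulfolene to a diene would be about +14 kcal/mol in place of +1.1 kcal/mol.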